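`CO[C:1](=[CH2:7])[CH2:8][CH2:2][C:6](C(F)(F)F)=[CH2:3]`

Let us begin with what stands on the board: a methoxy group on C1, a trifluoromethyl group on C6, and between them the two methylene carbons C8 and C2. We write the step as `CO[C:1](=[CH2:7])[CH2:8][CH2:2][C:6](C(F)(F)F)=[CH2:3]>>CO[C:1]([CH2:7][CH2:3][C:6](C(F)(F)F)=[CH2:2])=[CH2:8]`. C1 carries a double bond to C7, and C6 carries a double bond to C3. Across the step C7-C3 forms and C8-C2 breaks, while C1-C8 and C2-C6 each rise to a double bond and C7-C1 and C6-C3 each drop to a single bond. At the saddle point the reacting atoms form a ring of six atoms, in the chair shape.

The step drawn here, read from left to right, is a Cope rearrangement. The molecules on the two sides of this step are the same, though atoms have changed places: the step is degenerate.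

What should we look for from the structures alone? The forecaster reasoned that the two ends should lie level in energy. Any leftover difference should come only from which conformer is taken as the minimum. The forecaster argued that the methoxy group on C1 should stabilise that centre through its oxygen lone pair. It reasoned that the trifluoromethyl group on C6 would stabilise its centre as well. The two groups were expected to cooperate and bring the barrier beneath that of the unsubstituted diene.

To put numbers on the board we fix a convention: unless something else is named, barriers are counted from the reactant at its lowest located minimum and given in electronic energy, in the gas phase, at ωB97M-V/def2-TZVP//B3LYP-D3(BJ)/def2-SVP. The calculation gives a barrier of 34.5 kcal/mol above the reactant at its lowest located minimum, in electronic energy at ωB97M-V/def2-TZVP//B3LYP-D3(BJ)/def2-SVP in the gas phase. On the height of this saddle point, the blind forecast of 28.0 kcal/mol for the barrier in electronic energy above the reactant at its lowest located minimum at ωB97M-V/def2-TZVP//B3LYP-D3(BJ)/def2-SVP in the gas phase came out 6.5 kcal/mol too low.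

Now we walk through the kinds of energy, starting from that bare electronic value. With zero-point energy we stand at a barrier of 34.2 kcal/mol above the reactant at its lowest located minimum, in electronic energy with zero-point energy at ωB97M-V/def2-TZVP//B3LYP-D3(BJ)/def2-SVP in the gas phase. For enthalpy we write a barrier of 33.4 kcal/mol above the reactant at its lowest located minimum, in enthalpy at ωB97M-V/def2-TZVP//B3LYP-D3(BJ)/def2-SVP in the gas phase. Free energy brings us to a barrier of 36.5 kcal/mol above the reactant at its lowest located minimum, in free energy (harmonic, 1 atm) at ωB97M-V/def2-TZVP//B3LYP-D3(BJ)/def2-SVP in the gas phase.

In the treatment of low modes after Grimme, each vibration's entropy lies between that of a harmonic oscillator and that of a free rotor, the softer the vibration the closer to the rotor, while zero-point energy and enthalpy stay harmonic. With that treatment we have a barrier of 35.5 kcal/mol above the reactant at its lowest located minimum, in free energy (low modes after Grimme, 1 atm) at ωB97M-V/def2-TZVP//B3LYP-D3(BJ)/def2-SVP in the gas phase. Changing the standard state, we arrive at a barrier of 35.5 kcal/mol above the reactant at its lowest located minimum, in free energy (low modes after Grimme, 1 M) at ωB97M-V/def2-TZVP//B3LYP-D3(BJ)/def2-SVP in the gas phase. The harmonic counterpart stands at a barrier of 36.5 kcal/mol above the reactant at its lowest located minimum, in free energy (harmonic, 1 M) at ωB97M-V/def2-TZVP//B3LYP-D3(BJ)/def2-SVP in the gas phase.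

From where do we count? Starting at the path's own end, we have a barrier of 30.7 kcal/mol above the minimum at the reactant end of the path, in electronic energy at ωB97M-V/def2-TZVP//B3LYP-D3(BJ)/def2-SVP in the gas phase.

Where does the step lead? It ends with a reaction energy that comes to -4.9 kcal/mol between the minima at the two ends of the path, in electronic energy at ωB97M-V/def2-TZVP//B3LYP-D3(BJ)/def2-SVP in the gas phase. We also write down a reaction energy that comes to -5.0 kcal/mol between the minima at the two ends of the path, in electronic energy at B3LYP-D3(BJ)/def2-SVP in the gas phase. Beside it we put a reaction energy that comes to -1.1 kcal/mol between the reactant and the product, each at its lowest located minimum, in electronic energy at ωB97M-V/def2-TZVP//B3LYP-D3(BJ)/def2-SVP in the gas phase. The blind forecast of 0.0 kcal/mol for the reaction energy in electronic energy between the reactant and the product, each at its lowest located minimum at ωB97M-V/def2-TZVP//B3LYP-D3(BJ)/def2-SVP in the gas phase came out 1.1 kcal/mol too high, which counts as a hit.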